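What has to be known at the start is which atoms make up the ring in which the bonds change, and the transition state has six of them in an exo arrangement. Which six? The reaction as drawn names them: `Cl/[CH:9]=[CH:5]/[CH:6]=[CH2:2].COc1ccccc1[CH:8]=[O:1]>>COc1ccccc1[C@@H:8]1[CH2:2][CH:6]=[CH:5][C@@H:9](Cl)[O:1]1`. The step drawn here, read from left to right, is a hetero-Diels-Alder reaction of a diene with a heterodienophile.

Reading the labels, C2, C6, C5 and C9 are the four carbons of the chlorine-bearing chain, with the chlorine on C9. C8 and O1 are the carbon and oxygen of the aldehyde group, and the aryl ring stands on C8. Two bonds form, C2-C8 and C9-O1. C8-O1 drops to a single bond. C2-C6 and C5-C9 drop to single bonds, and C6-C5 rises to a double bond. The product ring holds O1, C8, C2, C6, C5 and C9.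

The structures tell us what changes, and they leave the cost open. How high is the saddle point, from what zero is it counted, and by what method? Those three questions have to be kept apart, and a convention comes before any figure: unless something else is named, barriers are counted from the separated molecules and given in electronic energy, in the gas phase, at ωB97M-V/def2-TZVP//B3LYP-D3(BJ)/def2-SVP. For this step the calculation finds a barrier of 25.5 kcal/mol at ωB97M-V/def2-TZVP//B3LYP-D3(BJ)/def2-SVP in the gas phase, in electronic energy, above the separated molecules.

Is the separated pair the right zero to ask about? A second count gives the step a barrier of 28.8 kcal/mol at ωB97M-V/def2-TZVP//B3LYP-D3(BJ)/def2-SVP in the gas phase, in electronic energy, above the complex of the two partners. How far apart do the two zeros lie for the method that built the geometries? Counted from the complex of the two partners the barrier in electronic energy at B3LYP-D3(BJ)/def2-SVP in the gas phase is 4.8 kcal/mol higher than counted from the separated molecules. One caution: in a basis of this size each partner borrows the other's basis functions once the two are close, which lowers the complex and the transition state by a few kcal/mol against the separated molecules (basis-set superposition).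

Now keep the structures and change the method. What does each one make of the same saddle point? Level after level on the same structures (the saddle point and the minima on both sides, from B3LYP-D3(BJ)/def2-SVP), the barrier in electronic energy above the separated molecules in the gas phase reads 21.0 kcal/mol at B3LYP-D3(BJ)/def2-SVP, 23.9 kcal/mol at M06-2X/6-311+G(d,p), 26.4 kcal/mol at ωB97X-D/6-311+G(d,p), 24.8 kcal/mol at ωB97X-D/def2-SVP and 25.5 kcal/mol at ωB97M-V/def2-TZVP. Each reading can then be set against the method that made the geometries. First, going from B3LYP-D3(BJ)/def2-SVP to M06-2X/6-311+G(d,p)//B3LYP-D3(BJ)/def2-SVP, in electronic energy in the gas phase, raises the barrier, counted from the separated molecules, by 2.9 kcal/mol. Next, going from B3LYP-D3(BJ)/def2-SVP to ωB97X-D/6-311+G(d,p)//B3LYP-D3(BJ)/def2-SVP, in electronic energy in the gas phase, raises the barrier, counted from the separated molecules, by 5.4 kcal/mol. Finally, going from B3LYP-D3(BJ)/def2-SVP to ωB97X-D/def2-SVP//B3LYP-D3(BJ)/def2-SVP, in electronic energy in the gas phase, raises the barrier, counted from the separated molecules, by 3.8 kcal/mol.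

Where does the step lead? The step shows a -23.7 kcal/mol reaction energy at B3LYP-D3(BJ)/def2-SVP in the gas phase, in electronic energy, between the minima at the two ends of the path. It also shows a -26.8 kcal/mol reaction energy at ωB97M-V/def2-TZVP//B3LYP-D3(BJ)/def2-SVP in the gas phase, in electronic energy, between the minima at the two ends of the path.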